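Which bonds change in the step `C[C:5](=O)[O:1]/[C:6](CO)=[CH:9]\C>>C[C:5](=O)[CH:9](C)[C:6](CO)=[O:1]`, and what margin does a barrier of its class call for? The steps of one class all share one pattern of changing bonds between the same elements; in this step a carbon-carbon bond forms, a carbon-oxygen bond breaks, a carbon-oxygen single bond becomes a double bond and a carbon-carbon double bond becomes a single bond; the members are steps that start from one molecule, taken from a public data set and computed anew. Of a structure only the changing bonds, and which of them have an atom in common, decide on membership; 10 non-hydrogen atoms is the largest member's size. As drawn, the reactant is an enol ester. C5 is the carbonyl carbon of its acetyl group: it bears a methyl group and a doubly bonded oxygen, and its third bond runs to O1. O1 is the ester oxygen and links C5 to C6. C6 is an alkene carbon; besides O1 it bears a hydroxymethyl group, and its double bond runs to C9. C9 is the other alkene carbon and carries one hydrogen and a methyl group. The reacting atoms lie in a chain that runs C5, O1, C6, C9, with C5 and C9 at its two ends and unbonded in the reactant. In the step, C5-O1 breaks and C9-C5 forms. C6-O1 rises to a double bond, and C9-C6 drops to a single bond. At the saddle point, C5, O1, C6 and C9 form a ring of four atoms. The product is a diketone: C9 has four single bonds, to its hydrogen, its methyl group, the acetyl carbon C5 and C6, and C6 is a ketone carbon with O1 as its carbonyl oxygen. One level throughout, B3LYP-D3(BJ)/def2-SVP, geometries and harmonic frequencies included; 298.15 K, an ideal gas at 1 atm; in this class one molecule passes through the saddle point; each barrier is taken from the minimum at the reactant end of the path. Zero-point energy, thermal enthalpy and entropy all change on the way up; the first two changes, and minus the temperature times the third, make the electronic barrier a free energy of activation. This step's barrier: 43.7 kcal/mol in electronic energy, 43.4 kcal/mol in free energy; the correction is -0.3 kcal/mol. 79 steps of the class are counted: their median correction is -1.8 kcal/mol, and four of five run from -3.5 kcal/mol to -0.3 kcal/mol; this step's correction lies at the upper end of that range. With 1.8 kcal/mol taken off, the electronic barrier met the barrier in free energy within 1.7 kcal/mol in at least four of five counted steps; the same serves for a further step of the class. For this step the median correction gives 41.9 kcal/mol, the computed barrier 43.4 kcal/mol: a gap of 1.5 kcal/mol, inside the margin.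

How often such an estimate holds was counted on some computed cases of the class; for further cases it may hold less often.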